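`C[C:8]1(C)[O:4][CH:6]=[C:2]1C(=O)C(F)(F)F>>C[C:8](C)=[C:2](C(=O)C(F)(F)F)[CH:6]=[O:4]`

`C[Si](C)(C)O[C:2]1=[CH:6][O:4][C:8]1(C)C>>C[Si](C)(C)O[C:2](=[C:8](C)C)[CH:6]=[O:4]`

One class holds both reactions shown: taken from left to right as drawn, either one is a four-electron ring opening of a 2H-oxete.

Both the trifluoroacetyl member and the trimethylsiloxy member have on the left-hand side a four-membered ring of three carbon atoms and one oxygen atom. Its atoms, in ring order, are C2, C6, O4 and C8, with a double bond between C2 and C6, a hydrogen on C6 and two methyl groups on C8. The right-hand side of each reaction is an open chain: C6 and O4 form an aldehyde group attached to C2, and C2 is joined to C8 by a carbon-carbon double bond. The bond changes are the same in both reactions. O4-C8 breaks. O4-C6 rises to a double bond. C2-C8 rises to a double bond. C6-C2 drops to a single bond. The one group that is changed is the substituent on C2. In the trifluoroacetyl member, it is attached to C2 through its carbonyl carbon, which bears the trifluoromethyl group. In the trimethylsiloxy member, it is attached to C2 through its oxygen, which bears the silicon. On both sides of each reaction, this group stands directly on C2, an atom whose bonds change, and C2 is bonded to both C6 and C8.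

Both reaction energies are defined alike: the difference between the reactant and the product, each at its lowest located minimum, with the left-hand side subtracted; the four numbers rest on the structures optimised in the gas phase; the reaction energies compared are electronic ones, from the single level B3LYP-D3(BJ)/def2-SVP; a difference of 1.0 kcal/mol or less is too close to call; above that, the lower reaction energy is the more negative or less positive one.

In the gas phase the trifluoroacetyl member shows a reaction energy of -13.3 kcal/mol, the trimethylsiloxy member one of -31.6 kcal/mol, so that the trimethylsiloxy member lies 18.3 kcal/mol lower.

The trifluoroacetyl member's reaction energy in a conductor-like polarizable continuum model of acetonitrile amounts to -13.4 kcal/mol, the trimethylsiloxy member's to -30.6 kcal/mol; the difference comes to 17.2 kcal/mol, and the lower value belongs to the trimethylsiloxy member.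

On paper, the trimethylsiloxy member's reaction forwards and the trifluoroacetyl member's backwards add up to an exchange, whose energy is the trimethylsiloxy member's reaction energy less the trifluoroacetyl member's.

Between the gas phase and the conductor-like model of acetonitrile the shifts in reaction energy are -0.1 kcal/mol for the trifluoroacetyl member, +1.0 kcal/mol for the trimethylsiloxy member; that takes the difference from -18.3 kcal/mol to -17.2 kcal/mol: a change of 1.1 kcal/mol.

The count for this class covers 368 pairs built from 264 reactions: one reaction energy shifts by 1.0 kcal/mol and a pair's difference by 0.6 kcal/mol (median sizes); in eight pairs out of ten the difference changes by 1.1 kcal/mol at most; for the 303 pairs that can be ranked in the gas phase, the ranking in the conductor-like model of acetonitrile is the same in 289, reversed in none and too close to call in 14; this pair is part of that count.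

In the case of one more pair from this class, the difference in the conductor-like model of acetonitrile can be put equal to the one in the gas phase, a rule that is off by 1.1 kcal/mol or less eight times out of ten; in 289 of the 303 ranked pairs the lower member stays the same; single reaction energies are shifted more, but less than twice as much: 1.0 kcal/mol against 0.6 kcal/mol in the median; the counts compare one setting with the other and give no verdict on the continuum model.

This pair's own difference changes by 1.1 kcal/mol between the two settings, within the rule's 1.1 kcal/mol; and the trimethylsiloxy member keeps the lower reaction energy from the gas phase to the conductor-like model of acetonitrile.

How often such an estimate holds was counted on some computed cases of the class; for further cases it may hold less often.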